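`CC(C)[N+:1](=[CH2:6])[C-:2](C#N)[C:8](C)=[O:9]`

What is the barrier of the step below, and what does its value become when the same structures are evaluated at other levels of theory?

The bond that has to be made is C6-O9, and none has to be broken, as the step shows: `CC(C)[N+:1](=[CH2:6])[C-:2](C#N)[C:8](C)=[O:9]>>CC(C)[N:1]1[CH2:6][O:9][C:8](C)=[C:2]1C#N`. The reactant carries a positive formal charge on N1 and a negative one on C2, and N1 is doubly bonded to the methylene carbon C6. O9 is doubly bonded to C8, which is joined to C2. N1-C6 drops to a single bond. C8-O9 drops to a single bond. C2-C8 rises to a double bond. Both formal charges are gone in the product. The isopropyl group stays on N1, the cyano group on C2 and the methyl group on C8. The product holds a five-membered ring with one nitrogen, one oxygen and three carbons. Going round it, one meets N1, C6, O9, C8 and C2.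

The step drawn here, read from left to right, is a ring closure of an acyl azomethine ylide to a 4-oxazoline.

Two questions stay open. How high is the climb between the reactant and the saddle point? And is that height one number, or does it move with the level at which the fixed geometries are evaluated?

The convention comes first: unless something else is named, an energy here is an electronic energy at ωB97M-V/def2-TZVP on geometries from B3LYP-D3(BJ)/def2-SVP in the gas phase and a barrier is counted from the reactant at its lowest located minimum. On that footing, the calculation finds for this step a 6.0 kcal/mol barrier at ωB97M-V/def2-TZVP//B3LYP-D3(BJ)/def2-SVP in the gas phase, in electronic energy, above the reactant at its lowest located minimum.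

The second question takes the same structures, the saddle point and the minima, and changes the level of the energy alone. Side by side, with the saddle point and the minima on both sides kept as optimised at B3LYP-D3(BJ)/def2-SVP, the barrier in electronic energy above the reactant at its lowest located minimum in the gas phase comes to 7.7 kcal/mol at B3LYP-D3(BJ)/def2-SVP, 8.8 kcal/mol at M06-2X/def2-TZVP, 6.6 kcal/mol at PBE0-D3(BJ)/def2-TZVP, 7.0 kcal/mol at ωB97X-D/def2-TZVP and 6.0 kcal/mol at ωB97M-V/def2-TZVP.

Three of these levels can also be set against the level of the geometries, one at a time. To begin with, going from B3LYP-D3(BJ)/def2-SVP to M06-2X/def2-TZVP//B3LYP-D3(BJ)/def2-SVP, in electronic energy in the gas phase, raises the barrier, counted from the reactant at its lowest located minimum, by 1.1 kcal/mol. Next, going from B3LYP-D3(BJ)/def2-SVP to PBE0-D3(BJ)/def2-TZVP//B3LYP-D3(BJ)/def2-SVP, in electronic energy in the gas phase, lowers the barrier, counted from the reactant at its lowest located minimum, by 1.1 kcal/mol. Third, going from B3LYP-D3(BJ)/def2-SVP to ωB97X-D/def2-TZVP//B3LYP-D3(BJ)/def2-SVP, in electronic energy in the gas phase, moves the barrier, counted from the reactant at its lowest located minimum, by 0.7 kcal/mol: the two values count as about the same.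

Where does the step lead? The step shows a -4.5 kcal/mol reaction energy at B3LYP-D3(BJ)/def2-SVP in the gas phase, in electronic energy, between the minima at the two ends of the path. It also shows a -10.9 kcal/mol reaction energy at ωB97M-V/def2-TZVP//B3LYP-D3(BJ)/def2-SVP in the gas phase, in electronic energy, between the minima at the two ends of the path.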